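At first sight of the structures the forecaster thought about a single ring carbon. The step as drawn is `[c:6]1(OC(=O)N(C)C)ccc[c:1]([cH:7]1)OCCOc1ccc(cc1)C(F)(F)F.[CH3:3]>>O(c1ccc(C(F)(F)F)cc1)CCO[C:1]1[C@H:7]([CH3:3])[C:6](=CC=C1)OC(N(C)C)=O`. What happens here is an addition of a small carbon radical to a carbon of a six-membered aromatic ring. The oxygen on C1 carries a two-carbon chain that ends at another oxygen, which bears a second benzene ring with a trifluoromethyl group. The oxygen on C6 is bonded to the carbonyl carbon of a dimethylamide group. C7 bears a hydrogen and lies between C1 and C6 in the ring. The methyl radical supplies C3, and C7-C3 is the new bond.

The forecaster reasoned that a strong sigma bond should pay for what the ring gives up. It reasoned that the step should be clearly exothermic with an early transition state. The forecaster assumed addition to plain benzene as the baseline for the barrier. Polar effects should be modest with so small and mildly nucleophilic a radical. The forecaster argued that attack at C7 should place spin on C1 and C6. Each oxygen on those carbons should offer a lone pair to that spin for a small stabilisation. The carbamate oxygen should donate less well because the carbonyl group shares its lone pair. An electron-rich ring should be a somewhat poorer partner for the radical. The two flanking substituents should cost little because the radical should approach almost perpendicular to the ring. Weak dispersion attraction should lower the energy slightly. The forecaster concluded that these effects would nearly cancel, so the barrier should lie close to that of benzene. An early transition state should leave the forming C7-C3 bond long.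

All energies below share one convention: counting starts at the isolated molecules, in gas-phase electronic energy. OrbMol v2 (a neural network potential) provided both energies and geometries.

Between the two sides lies a -19.3 kcal/mol reaction energy between the separated, relaxed molecules of both sides. The computation finds a 7.1 kcal/mol barrier. The blind forecast of 9.0 kcal/mol for the barrier proved 1.9 kcal/mol too high. The barrier is that of a single initial conformer.

The ring bonds on either side of C7 are the next question. The reactant has C1-C7 measuring 1.39 Å at the start of the path and a C6-C7 distance of 1.38 Å at the path's reactant end. The saddle point has C1-C7 measuring 1.42 Å at the saddle and a C6-C7 distance of 1.40 Å at the saddle point. The product has C1-C7 at 1.50 Å at the path's end and a C6-C7 distance of 1.49 Å at the product end of the path. For the new bond, the optimised product has C7-C3 at 1.54 Å at the path's product end, and the saddle point has C7-C3 at 2.19 Å in the transition structure. The guess of 2.29 Å for C7-C3 lay 0.10 Å too long. The potential stands in for ωB97M-V in def2-TZVPD. A shift fitted to DFT on similar steps raised the energy of the separated reactants by four tenths of a kcal/mol.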